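The forecaster thought first of an acyl migration from carbon to nitrogen. The drawn reactant `[H]/[N:8]=[C:3](\O)[CH2:7][C:1](C)=O` carries an acetyl group on the methylene carbon C7, and C7 is joined to C3, the carbon that bears the hydroxyl group and the imine nitrogen N8. In the product `C[C:1](=O)[NH:8][C:3](O)=[CH2:7]` the acetyl carbon C1 sits on N8. Two bonds are exchanged: N8-C1 forms and C1-C7 breaks. Alongside this, C3-C7 rises to a double bond and N8-C3 drops to a single bond. The reacting atoms N8, C3, C7 and C1 close a ring of four atoms at the transition state.

The forecaster pictured the nitrogen lone pair attacking C1, while it thought the electrons of the departing bond would flow into the link between C3 and C7. The forecaster reasoned that a shift through four centres would have to break one bond and make another with poor orbital overlap, so the barrier was expected to be very large. The forecaster argued that the carbonyl group on the migrating carbon could become tetrahedral for a moment and carry charge. Both exchanged bonds should therefore be stretched to a comparable degree in its view. The contact to nitrogen was expected to be the somewhat shorter of the two, since the forecaster assumed that bonds to nitrogen are shorter than carbon-carbon bonds at equal progress. The forecaster judged the two isomers at the ends of the path to be roughly balanced in stability, so the transition state was expected to lie near the middle of the path.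

The geometry comes before the energy. On the course of the reaction, the path runs in one stage. For the new bond, the optimised saddle point has an N8-C1 distance of 1.67 Å at the transition state, against an N8-C1 distance of 1.39 Å at the product end of the path. The blind forecast of 1.95 Å for N8-C1 at the transition state was 0.28 Å too long. The bond that is given up starts from a C1-C7 distance of 1.53 Å at the reactant end of the path and the saddle point shows a C1-C7 distance of 1.96 Å at the transition state. For this length, the forecast of 2.02 Å for C1-C7 was 0.06 Å too long, which counts as a hit.

How far the electrons have moved is a question for the bond orders, and a convention is needed: by bond order is meant the Wiberg bond order in the IAO basis, by charge the IAO charge, at B3LYP-D3(BJ)/def2-SVP. The two exchanged bonds appear as N8-C1 with a bond order of 0.64 at the transition state and C1-C7 with a bond order of 0.51. The two flanking bonds of the ring appear as C3-C7 with a bond order of 1.18 and N8-C3 with a bond order of 1.50. Expressed as progress, N8-C1 has covered 56% of the way to its product bond order, and C1-C7 has covered 47% of the way to its product bond order. Over the pair, the two forming and breaking bonds have made 52% of their change in bond order on average, and the analysis assigns a synchronicity of 0.91 at the transition state. On the position along the path, the blind forecast that the transition state would be central holds: the transition state is central.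

The energies remain, and their convention is stated once: barriers are counted from the minimum at the reactant end of the path; unless something else is named they are given in electronic energy, in the gas phase, at ωB97M-V/def2-TZVP//B3LYP-D3(BJ)/def2-SVP. Between the two isomers the calculation finds a reaction energy of 1.1 kcal/mol in electronic energy between the minima at the two ends of the path at ωB97M-V/def2-TZVP//B3LYP-D3(BJ)/def2-SVP in the gas phase. The geometry level itself yields a barrier in electronic energy above the minimum at the reactant end of the path at B3LYP-D3(BJ)/def2-SVP in the gas phase that comes to 46.0 kcal/mol. A single-point evaluation with another functional gives a barrier in electronic energy above the minimum at the reactant end of the path at M06-2X/def2-TZVP//B3LYP-D3(BJ)/def2-SVP in the gas phase that comes to 48.3 kcal/mol. The reference value is a barrier in electronic energy above the minimum at the reactant end of the path at ωB97M-V/def2-TZVP//B3LYP-D3(BJ)/def2-SVP in the gas phase that comes to 48.3 kcal/mol. As to the height of the climb, the blind forecast of 45.0 kcal/mol for the barrier in electronic energy above the minimum at the reactant end of the path at ωB97M-V/def2-TZVP//B3LYP-D3(BJ)/def2-SVP in the gas phase was 3.3 kcal/mol too low.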